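`C1C[O:9][CH2:8][CH:4]=[CH:5]C1`

Start with what hangs where. C8 is a methylene joined to O9 on one side and to the alkene carbon C4 on the other. C4 is double-bonded to C5, and C5 carries the first carbon of a three-carbon chain that ends on O9. So O9 is an ether oxygen, and the seven-membered ring holds no other substituent.

The step as drawn: `C1C[O:9][CH2:8][CH:4]=[CH:5]C1>>C1C[O:9][C@H:5]([CH:4]=[CH2:8])C1`. On the right, C5 sits in a five-membered cyclic ether and carries a vinyl group made of C4 and C8. Comparing the two sides: O9-C5 forms, O9-C8 breaks, C4-C5 drops to a single bond and C8-C4 rises to a double bond. So the oxygen moves from one end of the three-carbon unit C8, C4, C5 to the other.

The forecaster reasoned that the barrier would pay for nearly breaking a carbon-oxygen single bond before much new bonding could develop. It expected the old bond to stretch a great deal before the oxygen could reach C5, so O9-C8 should lead and O9-C5 should form behind it. The forecaster judged the reaction nearly thermoneutral, so the transition state should sit roughly midway between reactant and product. It expected one stage, a continuous motion through a single transition state with no intermediate.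

Conventions for these notes: unless something else is named, an energy here is an electronic energy at B3LYP-D3(BJ)/def2-SVP in the gas phase, and a barrier is counted from the minimum at the reactant end of the path. Bond orders are Wiberg bond orders in the IAO basis.

The bonds to watch are O9-C8 and O9-C5. 24% into the stretch of the path in which the bonds change, the electronic energy at B3LYP-D3(BJ)/def2-SVP in the gas phase stands at 53.4 kcal/mol above the minimum at the reactant end of the path; O9-C5 is 2.48 Å long (bond order 0.11), O9-C8 is 1.96 Å long (0.72).

Where does the transition state lie? The transition state lies at 47% of the stretch of the path in which the bonds change. The blind forecast that the transition state would be central holds: the two forming and breaking bonds have made 48% of their change in bond order at the transition state, on average: by that measure (under 40% early, over 60% late) it is central; where it lies on the way, in per cent of the stretch, is another measure.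

How high does the saddle point stand? The calculation has a 73.7 kcal/mol barrier in electronic energy above the minimum at the reactant end of the path at ωB97M-V/def2-TZVP//B3LYP-D3(BJ)/def2-SVP in the gas phase. Beside it, the path itself carries a 68.5 kcal/mol barrier in electronic energy above the minimum at the reactant end of the path at B3LYP-D3(BJ)/def2-SVP in the gas phase. The blind forecast of 48.0 kcal/mol for the barrier in electronic energy above the minimum at the reactant end of the path at B3LYP-D3(BJ)/def2-SVP in the gas phase was 20.5 kcal/mol too low.

And O9-C8 and O9-C5: in step, or one after the other? The blind forecast that O9-C8 would change before O9-C5 along the path has the numbers leaning for it: the bond orders put O9-C8 ahead, though not by enough on every measure for a firm call.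

As for the shape of the profile, the forecast that the path would run in one stage holds: the path has a single stage.

Next point on the path, same atoms: O9, C5 and C8. 74% into the stretch of the path in which the bonds change, the electronic energy at B3LYP-D3(BJ)/def2-SVP in the gas phase stands at 50.6 kcal/mol above the minimum at the reactant end of the path; O9-C5 is 1.99 Å long (bond order 0.67), O9-C8 is 2.47 Å long (0.11).

The point at 74% of that stretch is not the path's end: its energy stands 50.2 kcal/mol above the minimum at the product end of the path. This step has a reaction energy in electronic energy between the minima at the two ends of the path at B3LYP-D3(BJ)/def2-SVP in the gas phase that comes to 0.4 kcal/mol.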